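What is the barrier of the step `F[C:3]F.CCO[C:7]1=[CH:8]C(=O)CCC1>>CCO[C@:7]12CCCC(=O)[C@H:8]1[C:3]2(F)F`, and in which kinds of energy and at which levels can it be quoted?

Two bonds have to be made, C3-C7 and C3-C8, and both end on the carbene carbon C3 of `F[C]F`, which carries two fluorine atoms. No bond breaks as drawn. C7-C8 drops to a single bond. In `CCO[C:7]1=[CH:8]C(=O)CCC1`, C7 carries the ethoxy group and C8 stands next to the carbon of the carbonyl group. The product `CCO[C@]12CCCC(=O)[C@H]1C2(F)F` holds a three-membered ring fused to a six-membered ring. As drawn, from left to right, this step is an addition of a singlet carbene to an alkene (cyclopropanation).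

The questions are plain ones. How high does the saddle point lie above the two separated partners? Where does it stand once the bare electronic energy gives way to zero-point energy, enthalpy and free energy? What do the treatment of the low modes and the standard state change? What do other levels give on the same geometries? And where does the step end?

Throughout this answer, the level is ωB97M-V/def2-TZVP//B3LYP-D3(BJ)/def2-SVP in the gas phase, the energies are given in electronic energy and a barrier is counted from the separated molecules, unless something else is named. The saddle point stands at a barrier of 15.5 kcal/mol at ωB97M-V/def2-TZVP//B3LYP-D3(BJ)/def2-SVP in the gas phase, in electronic energy, above the separated molecules.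

Now the kinds of energy, one after the other. The zero-point correction brings a barrier of 16.6 kcal/mol at ωB97M-V/def2-TZVP//B3LYP-D3(BJ)/def2-SVP in the gas phase, in electronic energy with zero-point energy, above the separated molecules. Next comes the heat that has to be taken up at constant pressure to carry the molecules to the saddle point. The calculation places it at a barrier of 16.0 kcal/mol at ωB97M-V/def2-TZVP//B3LYP-D3(BJ)/def2-SVP in the gas phase, in enthalpy, above the separated molecules. At B3LYP-D3(BJ)/def2-SVP in the gas phase, enthalpy in place of electronic energy moves the barrier, counted from the separated molecules, by 0.5 kcal/mol: the two values count as about the same.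

The free-energy values open with a barrier of 28.7 kcal/mol at ωB97M-V/def2-TZVP//B3LYP-D3(BJ)/def2-SVP in the gas phase, in free energy (harmonic, 1 atm), above the separated molecules. The other treatment of the low modes gives a barrier of 29.1 kcal/mol at ωB97M-V/def2-TZVP//B3LYP-D3(BJ)/def2-SVP in the gas phase, in free energy (low modes after Grimme, 1 atm), above the separated molecules. A change of standard state then gives a barrier of 26.8 kcal/mol at ωB97M-V/def2-TZVP//B3LYP-D3(BJ)/def2-SVP in the gas phase, in free energy (harmonic, 1 M), above the separated molecules. The same change, applied to the other treatment of the low modes, gives a barrier of 27.2 kcal/mol at ωB97M-V/def2-TZVP//B3LYP-D3(BJ)/def2-SVP in the gas phase, in free energy (low modes after Grimme, 1 M), above the separated molecules.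

The levels come next, with the structures left as they are. On the geometries optimised at B3LYP-D3(BJ)/def2-SVP, the saddle point's and those of the minima on both sides, the barrier in electronic energy above the separated molecules in the gas phase comes to 7.2 kcal/mol at B3LYP-D3(BJ)/def2-SVP, 11.5 kcal/mol at M06-2X/6-311+G(d,p), 13.5 kcal/mol at ωB97X-D/6-311+G(d,p) and 15.5 kcal/mol at ωB97M-V/def2-TZVP. Taking the levels one at a time, in electronic energy in the gas phase, the change from B3LYP-D3(BJ)/def2-SVP to M06-2X/6-311+G(d,p)//B3LYP-D3(BJ)/def2-SVP raises the barrier, counted from the separated molecules, by 4.3 kcal/mol. Likewise, in electronic energy in the gas phase, the change from B3LYP-D3(BJ)/def2-SVP to ωB97X-D/6-311+G(d,p)//B3LYP-D3(BJ)/def2-SVP raises the barrier, counted from the separated molecules, by 6.3 kcal/mol.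

The path ends in the product. The step has a reaction energy of -30.5 kcal/mol at B3LYP-D3(BJ)/def2-SVP in the gas phase, in electronic energy, between the minima at the two ends of the path. The step has a reaction energy of -27.9 kcal/mol at ωB97M-V/def2-TZVP//B3LYP-D3(BJ)/def2-SVP in the gas phase, in electronic energy, between the minima at the two ends of the path.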